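Notes to self, starting from the drawing. In `C[CH:1]=[N+:4]=[N-:5]`, C1 carries a methyl group and one hydrogen and is bonded to N4, and N5 stands at the end of the chain. In `COc1cccc(C[C:2]#[CH:3])c1`, C2 carries a methylene group leading to a methoxyphenyl ring, and C3 carries a lone hydrogen. The whole step as drawn is `C[CH:1]=[N+:4]=[N-:5].COc1cccc(C[C:2]#[CH:3])c1>>COc1cccc(C[C:2]2=[CH:3][N:5]=[N:4][C@@H:1]2C)c1`. Two bonds form, C1-C2 and N5-C3, and a ring of five atoms closes. The methyl group and the methylene group sit on the two carbons that join.

As drawn, from left to right, this step is a 1,3-dipolar cycloaddition of a diazo compound to an alkyne.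

The forecaster reasoned that the methyl group on C1 would make the dipole slightly less reactive, which is probably mistaken, since a methyl group there usually makes a diazo compound more reactive. It reasoned that the groups on the two joining carbons would raise the barrier slightly. The forecaster assumed that the methoxyphenyl ring would do little electronically, since the methylene should insulate it. An unactivated alkyne should add to the climb as well. The forecaster argued that swapping the triple bond and the dipole for two sigma bonds and a ring should make the step strongly exothermic. The forecaster reasoned that the product ring would temper that gain somewhat.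

How high is the climb? For everything below, here the level is ωB97M-V/def2-TZVP//B3LYP-D3(BJ)/def2-SVP in the gas phase, energies are told in electronic energy and a barrier is measured from the separated molecules, save where something else is named. The calculation gives a barrier that comes to 13.5 kcal/mol in electronic energy above the separated molecules at ωB97M-V/def2-TZVP//B3LYP-D3(BJ)/def2-SVP in the gas phase. The blind forecast of 17.0 kcal/mol for the barrier in electronic energy above the separated molecules at ωB97M-V/def2-TZVP//B3LYP-D3(BJ)/def2-SVP in the gas phase came out 3.5 kcal/mol too high.

Now the kinds of energy, one at a time. Zero-point energy is the vibrational energy that every molecule keeps even in its lowest state. Counting it, the saddle point stands at a barrier that comes to 14.9 kcal/mol in electronic energy with zero-point energy above the separated molecules at ωB97M-V/def2-TZVP//B3LYP-D3(BJ)/def2-SVP in the gas phase. Enthalpy brings a barrier that comes to 14.2 kcal/mol in enthalpy above the separated molecules at ωB97M-V/def2-TZVP//B3LYP-D3(BJ)/def2-SVP in the gas phase. Moving to free energy, the calculation has a barrier that comes to 28.0 kcal/mol in free energy (harmonic, 1 atm) above the separated molecules at ωB97M-V/def2-TZVP//B3LYP-D3(BJ)/def2-SVP in the gas phase. The Grimme treatment of the low modes gives a barrier that comes to 28.5 kcal/mol in free energy (low modes after Grimme, 1 atm) above the separated molecules at ωB97M-V/def2-TZVP//B3LYP-D3(BJ)/def2-SVP in the gas phase. Changing the standard state yields a barrier that comes to 26.1 kcal/mol in free energy (harmonic, 1 M) above the separated molecules at ωB97M-V/def2-TZVP//B3LYP-D3(BJ)/def2-SVP in the gas phase. With both changes in place, the computed value is a barrier that comes to 26.6 kcal/mol in free energy (low modes after Grimme, 1 M) above the separated molecules at ωB97M-V/def2-TZVP//B3LYP-D3(BJ)/def2-SVP in the gas phase.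

Next, the same geometries with other methods. Level after level on the same structures (the saddle point and the minima on both sides, from B3LYP-D3(BJ)/def2-SVP), the barrier in electronic energy above the separated molecules in the gas phase reads 10.2 kcal/mol at B3LYP-D3(BJ)/def2-SVP, 12.5 kcal/mol at B3LYP-D3(BJ)/def2-TZVP, 11.4 kcal/mol at PBE0-D3(BJ)/def2-TZVP, 13.0 kcal/mol at ωB97X-D/def2-SVP and 13.5 kcal/mol at ωB97M-V/def2-TZVP. Taken singly, in electronic energy in the gas phase, the change from B3LYP-D3(BJ)/def2-SVP to B3LYP-D3(BJ)/def2-TZVP//B3LYP-D3(BJ)/def2-SVP raises the barrier, counted from the separated molecules, by 2.3 kcal/mol. In electronic energy in the gas phase, the change from B3LYP-D3(BJ)/def2-SVP to PBE0-D3(BJ)/def2-TZVP//B3LYP-D3(BJ)/def2-SVP raises the barrier, counted from the separated molecules, by 1.2 kcal/mol. In electronic energy in the gas phase, the change from B3LYP-D3(BJ)/def2-SVP to ωB97X-D/def2-SVP//B3LYP-D3(BJ)/def2-SVP raises the barrier, counted from the separated molecules, by 2.8 kcal/mol.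

Last, where the step leads. The path ends with a -53.6 kcal/mol reaction energy in electronic energy between the minima at the two ends of the path at ωB97M-V/def2-TZVP//B3LYP-D3(BJ)/def2-SVP in the gas phase. The geometry's own method gives a -49.4 kcal/mol reaction energy in electronic energy between the minima at the two ends of the path at B3LYP-D3(BJ)/def2-SVP in the gas phase. The separate molecules give a -59.8 kcal/mol reaction energy in electronic energy between the separate, relaxed molecules of the two sides at ωB97M-V/def2-TZVP//B3LYP-D3(BJ)/def2-SVP in the gas phase. The blind forecast of -42.0 kcal/mol for the reaction energy in electronic energy between the separate, relaxed molecules of the two sides at ωB97M-V/def2-TZVP//B3LYP-D3(BJ)/def2-SVP in the gas phase came out 17.8 kcal/mol too high.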